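Read from the drawing, `C[C:4]#[N+:5][S-:6].c1csc([CH:9]=[O:1])c1>>C[C:4]1=[N:5][S:6][O:1][C@@H:9]1c1cccs1` puts a methyl group on C4 and a thiophene ring on C9.

The step drawn here, read from left to right, is a 1,3-dipolar cycloaddition of a nitrile sulfide to a carbonyl group.

This way round is one of two ways in which these two partners could add; calculation alone does not settle which way such partners take in an experiment.

What are the two molecules on the left? The nitrile sulfide `C[C:4]#[N+:5][S-:6]` has C4 triple-bonded to N5, a formal positive charge on N5 and a formal negative charge on the terminal atom S6. The aldehyde `[O:1]=[CH:9]c1cccs1` has C9 double-bonded to O1. C9 also bears one hydrogen and is attached to the thiophene ring at the ring carbon next to the ring sulfur.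

What stands on the right? The product `C[C:4]1=[N:5][S:6][O:1][C@@H:9]1c1cccs1` is a single molecule with no formal charges. Its five-membered ring runs through C4, N5, S6, O1 and C9.

Which bonds are new, and which are gone? Two bonds form: C4-C9 and S6-O1. No bond breaks as drawn. C4-N5 is a triple bond on the left and a double bond on the right. C9-O1 drops to a single bond.

What surrounds the reacting atoms in the product? C9 has four neighbours: its hydrogen, the thiophene ring, O1 and C4. The product is drawn with one configuration at this carbon. S6 now has two neighbours, N5 and O1.

A reaction energy is the difference between the separate, relaxed molecules of the two sides; the comparison is of electronic energies in the gas phase; the geometries come from B3LYP-D3(BJ)/def2-SVP and stay the same at both levels.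

For this step the calculation gives a reaction energy of -10.0 kcal/mol at B3LYP-D3(BJ)/def2-SVP and of -21.5 kcal/mol at ωB97M-V/def2-TZVP: a shift of -11.5 kcal/mol.

Among the 63 steps counted for this class, the shift has a median of -8.3 kcal/mol, eight of ten from -10.0 kcal/mol to -6.9 kcal/mol; not among those counted, this step lies under that span.

On a further step of the class, its reaction energy at B3LYP-D3(BJ)/def2-SVP less 8.3 kcal/mol stands for the one at ωB97M-V/def2-TZVP, give or take 1.7 kcal/mol, as far as that span reaches from the median; such a margin covers the move from one level to the other and says nothing of the error left at the second.

Worked on this step, -10.0 kcal/mol less 8.3 kcal/mol makes -18.3 kcal/mol, against -21.5 kcal/mol at ωB97M-V/def2-TZVP; the difference, 3.2 kcal/mol, is outside the margin.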